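`[H]/N=[C:1](C)\[N:7]=[C:5](\NC)[NH2:8]`

Bonds C1-N8, N7-C1 and C5-N8 are the ones to be made and broken in `[H]/N=[C:1](C)\[N:7]=[C:5](\NC)[NH2:8]>>CN[C:5]#[N:7].[H]/N=[C:1](/C)[NH2:8]`. The class of this step gathers steps that start from one molecule, drawn from a public data set and recomputed at one level, in each of which, as here, a carbon-nitrogen bond forms, two carbon-nitrogen bonds break and a carbon-nitrogen double bond becomes a triple bond. The class takes in which changing bonds share an atom and leaves out all else in a structure; in size the members go up to 9 non-hydrogen atoms.

The reactant is a single open chain in which N7 links two carbons. C1 carries a methyl group and an imine nitrogen with its hydrogen, and a single bond joins it to N7. C5 is joined to N7 by a double bond and carries a methylamino group and the amino group of N8. N7 bears no hydrogen, and N8 bears two. C1 and N8 stand three bonds apart in the reactant. C1-N8 forms, N7-C1 breaks and C5-N8 breaks, and the amino nitrogen N8 thereby passes from C5 to C1. C5-N7 rises from a double bond to a triple bond. At the saddle point the reacting atoms C1, N7, C5 and N8 form a ring of four atoms. The products are two separate molecules: methylcyanamide, `CN[C:5]#[N:7]`, whose cyano group is C5 and N7 on the methylamino nitrogen, and acetamidine, `[H]/N=[C:1](/C)[NH2:8]`, in which C1 now bears the amino group of N8 beside its methyl group and imine nitrogen.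

Both barriers count from the minimum at the reactant end of the path, at B3LYP-D3(BJ)/def2-SVP in the gas phase, with geometries and harmonic frequencies of that level; in this class one molecule passes through the saddle point. Zero-point energy is what a molecule's vibrations keep at absolute zero; a barrier takes in its change from starting point to saddle point. This step's barrier goes from 79.0 kcal/mol in electronic energy to 76.6 kcal/mol with zero-point energy: by -2.4 kcal/mol. Among 36 steps of this class the correction runs from -2.9 kcal/mol to -1.9 kcal/mol in four cases of five, with -2.2 kcal/mol as its median; the step told here lies inside that range. On a further step of the class take 2.2 kcal/mol off the electronic barrier and keep a margin of 0.7 kcal/mol: that held in at least four of five counted steps. Checked on this step itself: 76.8 kcal/mol from the rule, 76.6 kcal/mol from the calculation, a distance of 0.2 kcal/mol, inside the margin.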